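`O=[C:2]=[CH:1]Br.CC(C)[CH:5]=[O:4]`

Two new bonds have to be made: C1-C5 forms and C2-O4 forms. Nothing is cut outright in the drawing. Two double bonds give way: C1-C2 drops to a single bond, and C5-O4 drops to a single bond. Written out with its labels, the whole change is `O=[C:2]=[CH:1]Br.CC(C)[CH:5]=[O:4]>>CC(C)[C@H:5]1[C@@H:1](Br)[C:2](=O)[O:4]1`.

One partner is bromoketene, `O=C=CBr`, labelled `O=[C:2]=[CH:1]Br`. Its backbone is a straight run of an oxygen, the central carbon C2 and the end carbon C1. C2 carries nothing but its two double-bonded neighbours, that oxygen and C1. C1 bears a bromine and a hydrogen. The other partner is isobutyraldehyde, `CC(C)C=O`, labelled `CC(C)[CH:5]=[O:4]`. Its carbonyl carbon C5 bears a hydrogen and an isopropyl group, and its carbonyl oxygen is O4. The branching carbon of the isopropyl group sits directly on C5 and holds two methyl groups. Neither partner carries a formal charge.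

The product is `CC(C)[C@@H]1OC(=O)[C@@H]1Br`, labelled `CC(C)[C@H:5]1[C@@H:1](Br)[C:2](=O)[O:4]1`. It is a cyclic ester with a four-membered ring. Going round that ring, the atoms are C1, C2, O4 and C5, and then back to C1. The bromine and its hydrogen stay on C1, which now has C2 and C5 as neighbours in the ring. The ketene's oxygen stays outside the ring as the carbonyl oxygen on C2, and C2 is the ester carbon, bonded to the ring oxygen O4. The isopropyl group and the former aldehyde hydrogen stay on C5, which is also bonded to O4. The bromine and the isopropyl group therefore stand on neighbouring ring carbons. C1 and C5 are both stereocentres, and the product is drawn as one stereoisomer with both configurations specified.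

As drawn, this reaction is a [2+2] cycloaddition of a ketene with a carbonyl compound to a beta-lactone; a card of that class is counted over 30 such reactions that we have computed ourselves, each with a path that joins its two ends; all of them pair a monosubstituted ketene with an aliphatic aldehyde, come from parent structures in which the group on the ketene's end carbon and the group on the aldehyde's carbonyl carbon are varied, and have 7 to 9 non-hydrogen atoms in all. The level is ωB97M-V/def2-TZVP//B3LYP-D3(BJ)/def2-SVP in the gas phase, the energies are electronic, and a barrier counts from the separated molecules. The card's median barrier is 18.2 kcal/mol, and eight of ten of its barriers lie between 11.7 kcal/mol and 23.1 kcal/mol. How far such an estimate carries, the members show: left out in turn and given the median of the others, they are missed by 3.0 kcal/mol on the mean; for 50% of them the estimate lies within two kcal/mol. Made without this reaction, the estimate is 18.2 kcal/mol. Its calculated barrier is 24.4 kcal/mol. This barrier lies over the upper end of the span in which eight of ten of the card's barriers lie. The estimate missed by 6.2 kcal/mol, too low; that is larger than the card's mean error of 3.0 kcal/mol. At the saddle point, for C1-C5 the card's middle eight tenths run from 2.32 Å to 2.46 Å, the card's estimate is 2.39 Å, the calculated length 2.50 Å; for C2-O4 the card's middle eight tenths run from 1.59 Å to 1.80 Å, the card's estimate is 1.75 Å, the calculated length 1.57 Å. By how far its bonds have changed, this is a central transition state.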